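The reactant `C[O:2][C:4](=[O:8])[C:9](C)=[C:6](N)N` carries a methyl ester on one end of a carbon-carbon double bond and two amino groups on the other. C4 is the ester carbon: it is bonded to the methoxy oxygen O2, to the carbonyl oxygen O8 and to C9. C9 bears a methyl group and is drawn with a double bond to C6, and C6 holds the two amino groups. In the product `C[O:2][C:6](N)(N)[C:9](C)=[C:4]=[O:8]` the methoxy group stands on C6, which now has four single bonds: to O2, to both nitrogen atoms and to C9. C4 keeps only C9 and O8 as neighbours and is drawn with a double bond to each of them.

The bookkeeping can be read off these two drawings. C6-O2 forms. C4-O2 breaks. C6-C9 drops to a single bond. C4-C9 rises to a double bond. The methoxy group thus moves from C4 to C6 across C9, and the reacting atoms O2, C4, C9 and C6 form a ring of four atoms in the transition state. The methyl group on O2, the methyl group on C9 and the two amino groups keep their places on their atoms throughout.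

Several things are left open by the drawings. How long are the two carbon-oxygen bonds at successive points of the path? Where along the path does the transition state lie? Does the migration pass through a minimum on the way? How high is the barrier?

A convention is needed for all energies that come next: barriers are counted from the minimum at the reactant end of the path; unless something else is named they are given in electronic energy, in the gas phase, at B3LYP-D3(BJ)/def2-SVP. A second convention concerns the bonds: the bond orders are of Wiberg's kind, in the IAO basis and the charges are IAO charges.

The walk starts on the reactant side, and the thing to look at is the distance from O2 to each of its two carbon partners. According to the calculation, 25% into the stretch of the path in which the bonds change, the electronic energy at B3LYP-D3(BJ)/def2-SVP in the gas phase stands at 34.8 kcal/mol above the minimum at the reactant end of the path; C6-O2 is 2.42 Å long (bond order 0.05), C4-O2 is 1.44 Å long (0.85).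

The next thing to look at is the top of the profile and the state of the same two bonds there. The calculation finds that the transition state lies at 75% of the stretch of the path in which the bonds change. At that place, 75% into the stretch of the path in which the bonds change, the electronic energy at B3LYP-D3(BJ)/def2-SVP in the gas phase stands at 48.5 kcal/mol above the minimum at the reactant end of the path; C6-O2 is 1.79 Å long (bond order 0.48), C4-O2 is 1.86 Å long (0.38). On the character of the saddle point, judged by how far the bond changes have come, the transition state is central.

How do the two bond changes lie along the path? The calculation places each of them separately: C4-O2 reaches half of its change at 69% of the stretch of the path in which the bonds change, and C6-O2 reaches half of its change at 73% of that stretch. On the question of a minimum on the way, the path runs in two stages through a single transition state, with no minimum between them.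

The height of the climb is now in reach. The calculation gives a barrier of 48.5 kcal/mol in electronic energy above the minimum at the reactant end of the path at B3LYP-D3(BJ)/def2-SVP in the gas phase. A single-point energy on the same geometries gives a barrier of 48.3 kcal/mol in electronic energy above the minimum at the reactant end of the path at ωB97M-V/def2-TZVP//B3LYP-D3(BJ)/def2-SVP in the gas phase.

What remains is the product side of the path, where O2 is to be looked at once again with respect to C6 and C4. The calculation shows that 99% into the stretch of the path in which the bonds change, the electronic energy at B3LYP-D3(BJ)/def2-SVP in the gas phase stands at 42.7 kcal/mol above the minimum at the reactant end of the path; C6-O2 is 1.50 Å long (bond order 0.80), C4-O2 is 2.34 Å long (0.06).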